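I start from the drawing: `[CH:4]#[N+:8][NH-:7].C[C:5](C1CC1)=[S:9]>>C[C@:5]1(C2CC2)[NH:7][N:8]=[CH:4][S:9]1`. C5 carries a methyl group and a cyclopropyl ring, and it is double-bonded to S9. C4 carries one hydrogen and sits on a triple bond to N8. N8 bears the formal positive charge. N7, with its one hydrogen, bears the formal negative charge.

As drawn, from left to right, this step is a 1,3-dipolar cycloaddition of a nitrile imine to a thiocarbonyl group. I name the molecules now: partner A is `[CH:4]#[N+:8][NH-:7]`, which bears C4, N7 and N8, and partner B is `C[C:5](=[S:9])C1CC1`, which bears C5 and S9.

Two bonds form: C4-S9 and N7-C5. The product ring has five atoms. S9-C5 drops to a single bond. C4-N8 is drawn triple on the left and double on the right. N8-N7 is drawn single on both sides, so I leave the drawing there and ask the calculation about it.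

My questions are set. How long are the new contacts at the saddle point? How far has each new bond come? Which partner gives electrons? What does it cost to bend each partner? How high is the climb?

Lengths come first. The optimised structure has C4-S9 at 2.59 Å and N7-C5 at 2.48 Å at the transition state, with a single imaginary frequency of 229i cm-1. In the finished ring I find C4-S9 at 1.78 Å at the product end of the path and N7-C5 at 1.48 Å.

Now progress, and I need a measure for it. By bond order is meant the Wiberg bond order in the IAO basis, by charge the IAO charge, at B3LYP-D3(BJ)/def2-SVP. C4-S9 stands at 20% of its change in bond order at the transition state, and N7-C5 stands at 19% of its change in bond order. At the transition state, C4-S9 and N7-C5 are about equally far along. The old bonds show a bond order of 2.19 for C4-N8 at the transition state, a bond order of 1.61 for S9-C5 and a bond order of 1.48 for N8-N7.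

Where between the two ends does this point lie? The transition state is early. Does the path pause anywhere on the way? The path has a single stage.

Next, the electrons. Partner A has given up 0.07 e of charge at the transition state, and partner B has taken up 0.07 e of charge at the transition state. I check the frontier orbitals as well. The gap from the HOMO of partner B to the LUMO of partner A at B3LYP-D3(BJ)/def2-SVP, 5.1 eV, is larger than the gap from the HOMO of partner A to the LUMO of partner B at B3LYP-D3(BJ)/def2-SVP, 4.8 eV.

Energies come in now. Barriers are counted from the complex of the two partners; unless something else is named they are given in free energy (harmonic, 1 atm), in the gas phase, at ωB97M-V/def2-TZVP//B3LYP-D3(BJ)/def2-SVP. What does the bending cost each partner? The electronic distortion energy of partner B at B3LYP-D3(BJ)/def2-SVP in the gas phase, 2.8 kcal/mol, is smaller than that of partner A, 6.3 kcal/mol. The contact between the two brings an electronic interaction energy of -11.3 kcal/mol between the two distorted partners at the transition state at B3LYP-D3(BJ)/def2-SVP in the gas phase.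

How high is the climb? The calculation gives an 8.7 kcal/mol barrier in free energy (harmonic, 1 atm) above the complex of the two partners at ωB97M-V/def2-TZVP//B3LYP-D3(BJ)/def2-SVP in the gas phase.

Where does the step end? It ends with a -48.9 kcal/mol reaction energy in free energy (harmonic, 1 atm) between the minima at the two ends of the path at ωB97M-V/def2-TZVP//B3LYP-D3(BJ)/def2-SVP in the gas phase.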